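The ring in which the bonds change has six members, and its atoms come from the two molecules of `C[C:4](=[CH2:2])[C:5](F)=[CH2:8].COC[CH:9]=[O:6]>>COC[C@H:9]1[CH2:2][C:4](C)=[C:5](F)[CH2:8][O:6]1`. The step drawn here, read from left to right, is a hetero-Diels-Alder reaction of a diene with a heterodienophile. The diene `C[C:4](=[CH2:2])[C:5](F)=[CH2:8]` is a chain of four carbons, C2, C4, C5 and C8, with double bonds between C2 and C4 and between C5 and C8 and a single bond C4-C5 in the middle. Its ends C2 and C8 are methylene carbons; C4 carries a methyl group and C5 a fluorine atom. The heterodienophile `COC[CH:9]=[O:6]` is methoxyacetaldehyde, whose aldehyde carbon C9 carries a hydrogen and a methoxymethyl group and is double-bonded to O6. The product `COC[C@H:9]1[CH2:2][C:4](C)=[C:5](F)[CH2:8][O:6]1` is one molecule, a ring of five carbons and one oxygen. Two bonds are new: C2-C9 joins a methylene end to the aldehyde carbon, and C8-O6 joins the other methylene end to the oxygen. C2-C4 drops to a single bond, C5-C8 drops to a single bond, and C9-O6 drops to a single bond. C4-C5 rises to a double bond. C9 is a stereocentre in the product, drawn as one enantiomer. The transition state of the step is endo, the methoxymethyl group being the reference group. A reaction energy here is the product side's energy less the reactant side's, taken between the separate, relaxed molecules of the two sides; geometries, harmonic frequencies and energies are all computed at B3LYP-D3(BJ)/def2-SVP in the gas phase; in this class two molecules become one; 298.15 K, every species an ideal gas at 1 atm. In electronic energy the reaction energy is -29.2 kcal/mol, in free energy -10.4 kcal/mol: this step's correction comes to +18.8 kcal/mol. The entropy term alone comes to +14.6 kcal/mol: the product is one molecule where two moved and turned freely, and that motion is now vibration; the rest of the correction, +4.2 kcal/mol, is zero-point energy and thermal enthalpy. Taking every class together, over 22,021 computed steps in which two molecules become one, none larger than 28 non-hydrogen atoms, the median correction is +18.1 kcal/mol, four in five from +16.1 kcal/mol to +19.7 kcal/mol; a step of an unknown class can go by this: add 18.1 kcal/mol to its electronic reaction energy, give or take 2.0 kcal/mol. That count is mostly of cycloadditions, though, and a whole class of any kind can lie outside its margin, often at about 15 kcal/mol. Within the class, over 648 counted steps, the correction has its median at +18.7 kcal/mol; +17.1 kcal/mol to +19.4 kcal/mol holds four of five; the step told here stands inside that range. For a further step of the class: add 18.7 kcal/mol to its electronic reaction energy to obtain the one in free energy; margin 1.6 kcal/mol, as far as that range reaches from the median; neither margin says how accurate a reaction energy is at this level: each measures the spread of the correction. Worked on this step, the rule by the count of molecules gives -11.1 kcal/mol; computed: -10.4 kcal/mol; 0.7 kcal/mol apart, inside the count's margin of 2.0 kcal/mol. With the class known, -29.2 kcal/mol plus 18.7 kcal/mol comes to -10.5 kcal/mol, which leaves 0.1 kcal/mol to the computed -10.4 kcal/mol, inside the class's margin of 1.6 kcal/mol; here the class's rule comes nearer.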